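Look at the drawn reactant, `C[C@@:4](N)([CH2:9]O)[CH2:8][O:7]O`, and start by taking stock of what sits where. C4 is a quaternary carbon: it carries a methyl group, an amino group, and two methylene arms. One arm is C9, which bears a hydroxyl group. The other arm is C8, which bears O7, and O7 is the inner oxygen of a hydroperoxy group. Now look at the product, `C[C@:4](N)([O:7]O)[CH2:8][CH2:9]O`. What has happened? O7 now sits on C4, and C9 now sits on C8, so the two neighbours C4 and C8 have swapped a substituent each. In bonds: C4-C9 breaks and C8-O7 breaks, while C8-C9 forms and C4-O7 forms. The reacting atoms C4, C9, C8 and O7 make up a ring of four atoms at the transition state.

What would you say about this from the structures alone? A forecaster who saw no number tried. The forecaster reasoned that pushing two groups through bridged positions at once in a neutral, closed-shell molecule should be very costly. It reasoned that the lone pairs on O7 would let oxygen bridge the two carbons readily, so that the new bond from O7 to C4 should come in while the old bond from O7 to C8 was only loosening. The forecaster thought that C9 would have to migrate as an alkyl group, so that its bonds should change afterwards. From this asymmetry it expected a path in two stages through one saddle, an oxygen stage and then an alkyl stage. The forecaster pictured a saddle with oxygen largely across and carbon only partly across, and so it expected the transition state to be central.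

Now walk the path. Two conventions come in here. For the bonds, by bond order is meant the Wiberg bond order in the IAO basis. For the energies, barriers are counted from the minimum at the reactant end of the path; unless something else is named they are given in electronic energy, in the gas phase, at B3LYP-D3(BJ)/def2-SVP.

Where do the four atoms stand at the reactant end of the stretch? Keep your eye on the two old bonds and on the two gaps that have to close: at 2% of the stretch of the path in which the bonds change the electronic energy at B3LYP-D3(BJ)/def2-SVP in the gas phase is 26.4 kcal/mol above the minimum at the reactant end of the path, with C8-C9 at 2.45 Å (bond order 0.02), C4-O7 at 2.51 Å (0.03), C4-C9 at 1.88 Å (0.82), C8-O7 at 1.50 Å (0.90).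

How high is the top? The calculation gives a barrier in electronic energy above the minimum at the reactant end of the path at B3LYP-D3(BJ)/def2-SVP in the gas phase that comes to 81.5 kcal/mol. Beside it stands a barrier in electronic energy above the minimum at the reactant end of the path at ωB97M-V/def2-TZVP//B3LYP-D3(BJ)/def2-SVP in the gas phase that comes to 84.2 kcal/mol. On the height: the blind forecast of 65.0 kcal/mol for the barrier in electronic energy above the minimum at the reactant end of the path at B3LYP-D3(BJ)/def2-SVP in the gas phase came out 16.5 kcal/mol too low.

And where on the stretch is that top? In the calculation, the transition state comes at 39% of the stretch of the path in which the bonds change. The blind forecast that the transition state would be central holds: judged by how far the bond changes have come, the transition state is central.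

What about the sequence at oxygen, where O7 has one bond to give up and one to make? You can follow each of them by its midpoint: C8-O7 reaches half of its change at 29% of the stretch of the path in which the bonds change, and C4-O7 reaches half of its change at 68% of that stretch. As to the sequence, the blind forecast that C4-O7 would change before C8-O7 along the path does not hold: along the path C8-O7 changes before C4-O7. For the carbon that leaves C4 and the oxygen that arrives there, along the path C4-C9 changes before C4-O7. So the forecaster's guess that C9's bonds would change after the oxygen's does not hold for this pair.

Does the path show separate episodes? Concerning its shape, the blind forecast that the path would run in two stages does not hold: the path has a single stage.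

Finally, go to the product end and look at the same four distances again, this time asking how each new bond stands there: at 99% of the stretch of the path in which the bonds change the electronic energy at B3LYP-D3(BJ)/def2-SVP in the gas phase is 15.4 kcal/mol above the minimum at the reactant end of the path, with C8-C9 at 1.52 Å (bond order 0.99), C4-O7 at 1.75 Å (0.70), C4-C9 at 2.55 Å (0.01), C8-O7 at 2.40 Å (0.01).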